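Note to self on what "the barrier" of this step really is. Bonds to make in `C/[N:2]=[N+:3](\C)[N-:7]C(=O)C(F)(F)F.c1coc([C:4]#[CH:6])n1>>C[N:2]1[N:3](C)[N:7](C(=O)C(F)(F)F)[CH:6]=[C:4]1c1ncco1`: N2-C4 forms and N7-C6 forms. N2-N3 drops to a single bond, and C4-C6 drops to a double bond. Nothing in the drawing breaks outright. The product ring is five-membered and holds N2, N3, N7, C6 and C4, with methyl groups on N2 and N3, the trifluoroacetyl group on N7 and the oxazole ring on C4.

As drawn, from left to right, this step is a 1,3-dipolar cycloaddition of an azimine to an alkyne.

One saddle point, then, but which number is its barrier? What kind of energy is being counted, and from which starting point?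

Before any number, the convention for these notes: unless something else is named, an energy here is an electronic energy at ωB97M-V/def2-TZVP on geometries from B3LYP-D3(BJ)/def2-SVP in the gas phase, and a barrier is counted from the separated molecules. The bare electronic number comes first, and here the calculation finds a barrier in electronic energy above the separated molecules at ωB97M-V/def2-TZVP//B3LYP-D3(BJ)/def2-SVP in the gas phase that comes to 9.6 kcal/mol. Zero-point energy is the next kind to bring in, and with it the step has a barrier in electronic energy with zero-point energy above the separated molecules at ωB97M-V/def2-TZVP//B3LYP-D3(BJ)/def2-SVP in the gas phase that comes to 10.2 kcal/mol. Enthalpy is next, where the step has a barrier in enthalpy above the separated molecules at ωB97M-V/def2-TZVP//B3LYP-D3(BJ)/def2-SVP in the gas phase that comes to 10.0 kcal/mol. For free energy with harmonic vibrations, the step shows a barrier in free energy (harmonic, 1 atm) above the separated molecules at ωB97M-V/def2-TZVP//B3LYP-D3(BJ)/def2-SVP in the gas phase that comes to 23.2 kcal/mol.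

The treatment of low modes after Grimme gives each vibration an entropy between that of a harmonic oscillator and that of a free rotor, the softer the vibration, the closer to the rotor, while zero-point energy and enthalpy stay harmonic. With those low modes, the step carries a barrier in free energy (low modes after Grimme, 1 atm) above the separated molecules at ωB97M-V/def2-TZVP//B3LYP-D3(BJ)/def2-SVP in the gas phase that comes to 24.2 kcal/mol.

The standard state is the last switch. Harmonic vibrations then give a barrier in free energy (harmonic, 1 M) above the separated molecules at ωB97M-V/def2-TZVP//B3LYP-D3(BJ)/def2-SVP in the gas phase that comes to 21.3 kcal/mol. Low modes after Grimme give a barrier in free energy (low modes after Grimme, 1 M) above the separated molecules at ωB97M-V/def2-TZVP//B3LYP-D3(BJ)/def2-SVP in the gas phase that comes to 22.3 kcal/mol.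

All of that was counted from the separated molecules. The two partners also form a complex, and the count can begin there. From that complex, the step has a barrier in electronic energy above the complex of the two partners at ωB97M-V/def2-TZVP//B3LYP-D3(BJ)/def2-SVP in the gas phase that comes to 19.5 kcal/mol. The harmonic free-energy count from the complex shows a barrier in free energy (harmonic, 1 atm) above the complex of the two partners at ωB97M-V/def2-TZVP//B3LYP-D3(BJ)/def2-SVP in the gas phase that comes to 20.0 kcal/mol.

How far apart do the two zeros lie? Counted from the complex of the two partners the barrier in electronic energy at B3LYP-D3(BJ)/def2-SVP in the gas phase is 13.8 kcal/mol higher than counted from the separated molecules. One caution: in a basis of this size each partner borrows the other's basis functions once the two are close, which lowers the complex and the transition state by a few kcal/mol against the separated molecules (basis-set superposition).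

Now the end of the path, the closed ring.

The step has a reaction energy of -55.7 kcal/mol in electronic energy between the minima at the two ends of the path at B3LYP-D3(BJ)/def2-SVP in the gas phase.

The step has a reaction energy of -56.3 kcal/mol in electronic energy between the minima at the two ends of the path at ωB97M-V/def2-TZVP//B3LYP-D3(BJ)/def2-SVP in the gas phase.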